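Student: What happens, bond by bond, when this four-membered ring opens?

Tutor: Let us begin with the bonds in `CC(=O)[N:5]1[CH:3]=[C:4](C(C)(C)C)[CH2:1]1>>CC(=O)/[N:5]=[CH:3]/[C:4](C(C)(C)C)=[CH2:1]`, reading the left side against the right. N5-C1 breaks. No pair of atoms apart on the left is bonded on the right. N5-C3 rises to a double bond. C3-C4 drops to a single bond. C4-C1 rises to a double bond. The step drawn here, read from left to right, is a ring opening of N-acyl-2-azetines to N-acyl-1-azadienes.

Now read the atoms one at a time. On the left, in `CC(=O)[N:5]1[CH:3]=[C:4](C(C)(C)C)[CH2:1]1`, the ring is built from N5, C3, C4 and C1, and C1 is joined back to N5. N5 carries the acetyl group, C4 carries the tert-butyl group, C3 carries one hydrogen and C1 carries two. On the right, in `CC(=O)/[N:5]=[CH:3]/[C:4](C(C)(C)C)=[CH2:1]`, the same atoms form an open chain that runs from N5 through C3 and C4 to C1, with C1 as a methylene end. The chain has its double bonds at N5-C3 and C4-C1, joined by C3-C4. The acetyl group stays on N5 and the tert-butyl group stays on C4, so the drawing shows no change at either group.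

Before we follow the path, here are two conventions for the numbers. The level is B3LYP-D3(BJ)/def2-SVP in the gas phase, the energies are given in electronic energy and a barrier is counted from the minimum at the reactant end of the path, unless something else is named. By bond order is meant the Wiberg bond order in the IAO basis.

The bond to follow is N5-C1, the one that breaks, and we look at it at two points of the path. At 4% of the stretch of the path in which the bonds change, the electronic energy at B3LYP-D3(BJ)/def2-SVP in the gas phase is 13.8 kcal/mol above the minimum at the reactant end of the path, with N5-C1 at 1.64 Å (bond order 0.91). What has become of N5-C1 at the next point to look at? At 52% of that stretch the energy is 37.4 kcal/mol, with N5-C1 at 2.05 Å (bond order 0.58). At 52% of that stretch the path is not yet at its end: the energy there lies 44.9 kcal/mol above the minimum at the product end of the path. The calculation finds a -7.5 kcal/mol reaction energy in electronic energy between the minima at the two ends of the path at B3LYP-D3(BJ)/def2-SVP in the gas phase.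

Where does the transition state lie? The transition state lies at 53% of the stretch of the path in which the bonds change. How far has the bond change come at that transition state? Judged by how far the bond change has come at the transition state, 46% (under 40% early, over 60% late), the transition state is central; the per cent of the stretch says where it lies on the way, which is another measure. How far along the stretch must we go for N5-C1 to reach the middle of its change? N5-C1 has made half of its change by 56% of the stretch of the path in which the bonds change. The path has a single stage. What does it cost to reach the transition state from the reactant end? The calculation assigns the step a barrier that comes to 37.5 kcal/mol in electronic energy above the minimum at the reactant end of the path at B3LYP-D3(BJ)/def2-SVP in the gas phase. Beside it stands a barrier that comes to 39.0 kcal/mol in electronic energy above the minimum at the reactant end of the path at ωB97M-V/def2-TZVP//B3LYP-D3(BJ)/def2-SVP in the gas phase.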